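What sits on the reacting atoms in `Fc1c(F)c(F)c([C@H:7]([O:8][CH:6]=[CH2:5])[CH:4]=[CH2:3])c(F)c1F>>Fc1c(F)c(F)c(/[CH:7]=[CH:4]/[CH2:3][CH2:5][CH:6]=[O:8])c(F)c1F`? C7 carries a pentafluorophenyl ring and a hydrogen, and it is bonded to O8 and to C4. O8 links C7 to C6, and C6 belongs to a vinyl group that ends in C5. C4 and C3 form a second vinyl group, attached to C7, with C3 at its end.

As drawn, from left to right, this step is a Claisen-type [3,3]-sigmatropic rearrangement of an allyl vinyl or allyl aryl ether, sulfide or amine.

What must change is plain from the drawing. C5-C3 forms and O8-C7 breaks. C6-O8 rises to a double bond, and C7-C4 rises to a double bond. C5-C6 drops to a single bond, and C4-C3 drops to a single bond. At the saddle point the reacting atoms form a ring of six atoms, in a boat.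

What can the structures alone promise about the energy? One would expect the ring on C7 to conjugate with the new C7-C4 double bond in the product. That conjugation should add to the gain from trading a carbon-carbon pi bond for a carbon-oxygen pi bond. The forecaster concluded that the step should run more downhill than the unsubstituted case.

For the barrier, the forecaster reasoned that the ring could stabilise the partly broken O8-C7 bond by delocalization. It thought the heavy fluorination would work against a slight positive charge at C7. The forecaster judged that these two influences would roughly cancel. The forecaster expected the boat to cost more than a chair, since the two three-atom fragments would eclipse and the favourable staggered overlap would be lost. It expected the aryl group to add a little more in the boat.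

A sceptic now needs a number, and needs to know what that number means. Energies are given in electronic energy at ωB97M-V/def2-TZVP//B3LYP-D3(BJ)/def2-SVP in the gas phase and a barrier is counted from the reactant at its lowest located minimum, unless something else is named. The climb then comes to a barrier of 34.5 kcal/mol at ωB97M-V/def2-TZVP//B3LYP-D3(BJ)/def2-SVP in the gas phase, in electronic energy, above the reactant at its lowest located minimum. The blind forecast of 31.0 kcal/mol for the barrier in electronic energy above the reactant at its lowest located minimum at ωB97M-V/def2-TZVP//B3LYP-D3(BJ)/def2-SVP in the gas phase came out 3.5 kcal/mol too low.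

Where else could the count start? The path has a minimum of its own at its reactant end, and the calculation gives a barrier of 33.6 kcal/mol at ωB97M-V/def2-TZVP//B3LYP-D3(BJ)/def2-SVP in the gas phase, in electronic energy, above the minimum at the reactant end of the path.

How much of the answer rests on the method? On the geometries optimised at B3LYP-D3(BJ)/def2-SVP, the saddle point's and those of the minima on both sides, the barrier in electronic energy above the reactant at its lowest located minimum in the gas phase comes to 27.1 kcal/mol at B3LYP-D3(BJ)/def2-SVP, 24.4 kcal/mol at B3LYP-D3(BJ)/def2-TZVP, 35.1 kcal/mol at M06-2X/6-311+G(d,p), 35.5 kcal/mol at M06-2X/def2-TZVP and 34.5 kcal/mol at ωB97M-V/def2-TZVP. Set against the level of the geometry, the shifts can be read one at a time. Going from B3LYP-D3(BJ)/def2-SVP to B3LYP-D3(BJ)/def2-TZVP//B3LYP-D3(BJ)/def2-SVP, in electronic energy in the gas phase, lowers the barrier, counted from the reactant at its lowest located minimum, by 2.7 kcal/mol. In the same comparison, going from B3LYP-D3(BJ)/def2-SVP to M06-2X/6-311+G(d,p)//B3LYP-D3(BJ)/def2-SVP, in electronic energy in the gas phase, raises the barrier, counted from the reactant at its lowest located minimum, by 8.0 kcal/mol. Going from B3LYP-D3(BJ)/def2-SVP to M06-2X/def2-TZVP//B3LYP-D3(BJ)/def2-SVP, in electronic energy in the gas phase, raises the barrier, counted from the reactant at its lowest located minimum, by 8.4 kcal/mol.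

Where does the step lead? The calculation has a reaction energy of -20.5 kcal/mol at ωB97M-V/def2-TZVP//B3LYP-D3(BJ)/def2-SVP in the gas phase, in electronic energy, between the reactant and the product, each at its lowest located minimum. The blind forecast of -20.0 kcal/mol for the reaction energy in electronic energy between the reactant and the product, each at its lowest located minimum at ωB97M-V/def2-TZVP//B3LYP-D3(BJ)/def2-SVP in the gas phase came out 0.5 kcal/mol too high, which counts as a hit. The path shows a reaction energy of -19.9 kcal/mol at ωB97M-V/def2-TZVP//B3LYP-D3(BJ)/def2-SVP in the gas phase, in electronic energy, between the minima at the two ends of the path. The same path also carries a reaction energy of -21.5 kcal/mol at B3LYP-D3(BJ)/def2-SVP in the gas phase, in electronic energy, between the minima at the two ends of the path.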